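The groups at the reacting atoms can be read from the drawing: `[BH3-:8][NH3+:5].C/[CH:2]=[N:3]/c1ccc(Cl)cc1>>[BH2:8][NH2:5].C[CH2:2][NH:3]c1ccc(Cl)cc1`. The step drawn here, read from left to right, is a transfer of two hydrogens from an amine borane to an imine. In the amine borane `[BH3-:8][NH3+:5]`, B8 carries three hydrogens, H8 among them, and N5 carries three, H5 among them; B8 bears the formal negative charge and N5 the formal positive one. In the imine `C/[CH:2]=[N:3]/c1ccc(Cl)cc1`, C2 carries a methyl group and one hydrogen and is joined by a double bond to N3, which carries a phenyl ring with chlorine para to the nitrogen and bears no hydrogen. Two bonds break, B8-H8 and H5-N5, and two form, H8-C2 and H5-N3, while C2-N3 drops to a single bond. In `[BH2:8][NH2:5]`, B8 and N5 each bear two hydrogens and neither bears a formal charge; in `C[CH2:2][NH:3]c1ccc(Cl)cc1`, C2 is a methylene carbon and N3 has gained its hydrogen. Harmonic frequencies, geometries and energies all come from B3LYP-D3(BJ)/def2-SVP, gas phase; both barriers are heights above the separated molecules; throughout this class two molecules meet at the saddle point. To the electronic barrier is added the change in zero-point energy, the energy that a molecule's vibrations keep even at absolute zero. This step's barrier: 3.1 kcal/mol in electronic energy, 2.3 kcal/mol with zero-point energy; the correction is -0.8 kcal/mol. Among 113 steps of this class the correction runs from -1.9 kcal/mol to -0.8 kcal/mol in four cases of five, with -1.4 kcal/mol as its median; the step told here lies at the upper end of that range. To estimate a further step of this class, take 1.4 kcal/mol off its electronic barrier and expect to be within 0.6 kcal/mol, as for at least four in five counted steps. Tried on this step: 3.1 kcal/mol with 1.4 kcal/mol taken off comes to 1.7 kcal/mol; the calculation gives 2.3 kcal/mol: 0.6 kcal/mol off, inside the margin. With the geometries unchanged, a better level, ωB97M-V/def2-TZVP, gives this step an electronic barrier of 11.3 kcal/mol.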